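The 3-fluorophenyl member: `Fc1cccc([C:6](c2cccc(F)c2)=[O+:2][O-:8])c1.[OH2:1]>>Fc1cccc([C:6](c2cccc(F)c2)([O:2][OH:8])[OH:1])c1`

The difluoromethyl member: `FC(F)[C:6](C(F)F)=[O+:2][O-:8].[OH2:1]>>FC(F)[C:6](C(F)F)([O:2][OH:8])[OH:1]`

The pair shown is made of two reactions of a single class: from left to right as drawn, an addition of the O-H bond of a single water or alcohol molecule across a carbonyl oxide, computed in the gas phase each time.

Same in both reactions, atom labels included: a carbonyl oxide and one water molecule stand on the left-hand side, and a single neutral molecule stands on the right-hand side. In the carbonyl oxide, C6 is double-bonded to O2, O2 holds the positive formal charge, and O8, the end atom bonded to O2, holds the negative one. The water brings O1 and H1. On the right-hand side C6 has four single bonds. O1 is now a hydroxyl oxygen on C6, O2 links C6 to O8, the former H1 sits on O8, and neither formal charge is left. Two bonds are new: C6-O1 and O8-H1. O1-H1 is gone, and C6-O2 drops to a single bond.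

What changes from one member to the other is the pair of groups on C6. The 3-fluorophenyl member has two 3-fluorophenyl groups there, each attached through a ring carbon, with its fluorine four bonds from C6. The difluoromethyl member has two difluoromethyl groups there, each attached through a carbon that bears two fluorines and one hydrogen. On either side of each reaction these groups sit directly on C6, one of the atoms whose bonds change.

Neither the kind of energy nor the level changes: each number is an electronic reaction energy at B3LYP-D3(BJ)/def2-SVP; the same structures, those optimised in the gas phase, are used in both media; both reaction energies are defined alike: the difference between the separate, relaxed molecules of the two sides, with the left-hand side subtracted; reaction energies are ranked with their signs, the more negative being the lower, and not ranked at 1.0 kcal/mol or less apart.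

The 3-fluorophenyl member's reaction energy in the gas phase amounts to -41.6 kcal/mol, the difluoromethyl member's to -59.0 kcal/mol: the difluoromethyl member is lower in reaction energy by 17.4 kcal/mol.

The 3-fluorophenyl member has a reaction energy of -38.6 kcal/mol in a conductor-like polarizable continuum model of toluene, the difluoromethyl member one of -56.1 kcal/mol: the difluoromethyl member is lower in reaction energy by 17.5 kcal/mol.

The difluoromethyl member's reaction energy less the 3-fluorophenyl member's equals the energy of an exchange on paper, in which the difluoromethyl member's reaction runs forwards and the 3-fluorophenyl member's backwards.

From the gas phase to the conductor-like model of toluene, +3.0 kcal/mol is the shift of the 3-fluorophenyl member's reaction energy and +2.9 kcal/mol that of the difluoromethyl member's; that takes the difference from -17.4 kcal/mol to -17.5 kcal/mol: a change of 0.1 kcal/mol.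

The count for this class covers 132 pairs built from 95 reactions: a pair's difference changes by a median of 0.3 kcal/mol, against 3.6 kcal/mol for a reaction energy alone, both as sizes; in eight pairs out of ten the change is 0.7 kcal/mol or less; of 87 pairs with a lower member in the gas phase, that member is still the lower in the conductor-like model of toluene in 81, the other one in none, and the call is too close in 6; this pair was itself counted.

For one more pair from the class, the difference in the conductor-like model of toluene can be put equal to the one in the gas phase, a rule that is off by 0.7 kcal/mol or less eight times out of ten; of the 87 ranked pairs the ranking survives in 81; single reaction energies are shifted at least twice as much, 3.6 kcal/mol against 0.3 kcal/mol in the median; the 0.7 kcal/mol reflects how the differences scatter, not how accurate the continuum model is.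

Carried over unchanged, this pair's difference would be off by 0.1 kcal/mol, within the 0.7 kcal/mol allowed; the ranking is the same both times: the difluoromethyl member lies lower in the gas phase and in the conductor-like model of toluene.

How often such an estimate holds was counted on some computed cases of the class; for further cases it may hold less often.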